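`CCC/[C:1](C)=[S+:7]/[O-:3].FC(F)(F)[C:9]#[CH:8]`

We have two bonds to make, C1-C8 and O3-C9, and we read them off the step as drawn: `CCC/[C:1](C)=[S+:7]/[O-:3].FC(F)(F)[C:9]#[CH:8]>>CCC[C@:1]1(C)[S:7][O:3][C:9](C(F)(F)F)=[CH:8]1`. No bond on the board breaks outright, but two drawn bonds change as well: C1-S7 drops to a single bond, and the triple bond C8-C9 drops to a double bond. As drawn, from left to right, this step is a 1,3-dipolar cycloaddition of a sulfine (a thiocarbonyl oxide) to an alkyne.

Let us go round the atoms slowly. On the left, C1 carries a methyl group and a propyl chain and is doubly bonded to S7. S7 carries the formal positive charge, and O3, attached to S7, carries the formal negative charge. In the other molecule, C8 is the alkyne carbon that bears the hydrogen, and C9 is the alkyne carbon that bears the trifluoromethyl group. So the drawing pairs C1 with C8 and O3 with C9: each end of the three-atom unit C1-S7-O3 goes to one alkyne carbon, and S7, in the middle, makes no new bond.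

Now we follow the product round with a finger: C1 to S7, S7 to O3, O3 to C9, C9 to C8, and C8 back to C1. That is a ring of five atoms, with a double bond between C8 and C9 and with no formal charges left on S7 or O3. C1 now has four different substituents, and the drawing gives it one configuration.

Several things are open on this board. Does the path run straight through, or does it stop on the way? Where along it does the transition state lie, and how high is it? And do C1-C8 and O3-C9 change together or one after the other?

For these we need numbers, and a convention to go with them. Energies are given in electronic energy at B3LYP-D3(BJ)/def2-SVP in the gas phase, unless something else is named, and a barrier is counted from the complex of the two partners. Bond orders are Wiberg bond orders in the IAO basis.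

We take the shape of the path to begin with. The path runs in one stage. Its top comes next, and as for the place of that top, the transition state lies at 38% of the stretch of the path in which the bonds change. Judged by how far the bond changes have come, the transition state is early. For the height of this saddle point, the calculation gives a barrier of 16.6 kcal/mol in electronic energy above the complex of the two partners at B3LYP-D3(BJ)/def2-SVP in the gas phase. Right beside it we set a barrier of 23.2 kcal/mol in electronic energy above the complex of the two partners at ωB97M-V/def2-TZVP//B3LYP-D3(BJ)/def2-SVP in the gas phase.

Beyond the saddle point we look at the two contacts themselves, C1 to C8 and O3 to C9, each with its length and its bond order. At 50% of the stretch of the path in which the bonds change the electronic energy at B3LYP-D3(BJ)/def2-SVP in the gas phase is 14.0 kcal/mol above the complex of the two partners, with C1-C8 at 2.11 Å (bond order 0.50), O3-C9 at 1.98 Å (0.46).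

What about the sequence of the two new bonds? Does one of them reach the middle of its change ahead of the other? C1-C8 reaches half of its change at 50% of the stretch of the path in which the bonds change. O3-C9 reaches half of its change at 56% of that stretch.

We walk on along the path and look at the same two pairs of atoms once more, again with lengths and bond orders. At 97% of the stretch of the path in which the bonds change the electronic energy at B3LYP-D3(BJ)/def2-SVP in the gas phase is 37.2 kcal/mol below the complex of the two partners, with C1-C8 at 1.64 Å (bond order 0.95), O3-C9 at 1.42 Å (1.00).

The point at 97% of that stretch is not the path's end: its energy stands 21.3 kcal/mol above the minimum at the product end of the path. The calculation finds a reaction energy in electronic energy between the minima at the two ends of the path at B3LYP-D3(BJ)/def2-SVP in the gas phase that comes to -58.5 kcal/mol. Oxidised sulfur needs a larger basis than def2-SVP. With the geometries unchanged, a better level, ωB97M-V/def2-TZVP, gives this step a reaction energy of -49.8 kcal/mol.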